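The forecaster saw this drawing and no number of the calculation: `C(Nc1ccc2OCCOc2c1)(/C=C/c1c(cc(C(C)(C)C)cc1)[C@:8]([NH+:1]1CCCC1)(OCC(F)(F)F)[O-:3])=O.[nH:10]1cccc[c:9]1=[O:11]>>O=C(Nc1cc2c(OCCO2)cc1)/C=C/c1c(cc(C(C)(C)C)cc1)[C@@:8]([N:1]1CCCC1)([OH:3])OCC(F)(F)F.c1c[n:10][c:9]([OH:11])cc1`. It thought first of the pyridone as a shuttle that would serve both ends of the adduct. The step is a proton relay by way of 2-pyridone which converts a zwitterionic tetrahedral adduct into the neutral one.

What can be read off the drawing alone? In the reactant C8 bears O3, with a negative charge, and N1, with a positive charge and the proton H1. In the pyridone H10 is bonded to N10, and O11 is double-bonded to C9. Two bonds form, O3-H10 and H1-O11, and two break, N1-H1 and N10-H10. What remains to be known? Three things: how high the barrier stands, and how long N10-H10 and H1-O11 are at the transition state.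

The forecaster reasoned that the charges of the adduct would be poorly stabilised in the gas phase because only the pyridone would screen them. It expected their neutralisation to release a lot of energy, even after paying for the tautomer change of the pyridone. It pictured the reactants tightly bound, with short contacts from H10 to O3 and from H1 to O11. Both protons should have only a short distance to move. A strongly exergonic step with such contacts should have an early, low barrier. The forecaster expected zero-point loss in the stretches of the moving protons to reduce it further.

On the lengths, the forecaster judged O3 the strongest base present and, probably mistakenly, N10-H10 the more acidic donor; the ammonium N1-H1 should in fact be the more acidic of the two. It expected H10 to have moved well toward O3 in the transition structure, with N10-H10 stretched. It expected H1 to stay mostly bound to N1 there and to be pulled toward O11 as that oxygen gained basicity.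

What do the energies say? For all that comes, the measure is gas-phase free energy (low modes treated after Grimme, 1 atm and 298 K), from the minimum at the start of the path; at the reactant end the molecules lie together as a single complex. Geometries and energies were obtained with the neural network potential OrbMol v2. How do the two sides compare? The calculation returns a reaction energy of -0.5 kcal/mol between the minima at either end, with the products still together as one complex. At this level and between these minima, the step is less exergonic than the forecaster expected. And the climb? Here the answer is a barrier that comes to 3.1 kcal/mol. The blind guess of 3.0 kcal/mol for the barrier lies 0.1 kcal/mol under the calculated value. The start is one located arrangement of the partners, in one conformer, which need not be the lowest.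

Now the bonds. GFN2-xTB gave the bond orders, of Wiberg's kind. Around H10 stand an O3-H10 bond order of 0.51 at the saddle and an N10-H10 bond order of 0.35. Around H1 stand an N1-H1 bond order of 0.64 and an H1-O11 bond order of 0.25. Two further bonds belong to this picture, with a C8-O3 bond order of 1.11 and an O11-C9 bond order of 1.35.

What do the distances add? The two bonds that break show N1-H1 at 1.04 Å at the reactant end of the path and N10-H10 measuring 1.04 Å at the start of the path. The two that form show O3-H10 of length 0.99 Å at the path's product end and H1-O11 measuring 1.00 Å at the path's product end. The saddle point itself has N1-H1 at 1.13 Å at the transition state and O3-H10 measuring 1.15 Å in the transition structure. For the pyridone's own proton, the computed structure shows N10-H10 measuring 1.36 Å at the saddle point. The guess of 1.22 Å for N10-H10 is 0.14 Å shorter than the calculated value. One distance remains open, the contact to O11, with H1-O11 of length 1.41 Å in the transition structure. The forecast of 1.40 Å for H1-O11 is 0.01 Å shorter than the calculated value. The potential was built to copy ωB97M-V with def2-TZVPD. A correction fitted to DFT on like steps lowered the energy of the saddle point by three tenths of a kcal/mol.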